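Notes to self on this step: `Cc1cccc([C:8]#[N+:2][S-:5])c1.OC[C:1]#[CH:6]>>Cc1cccc(-[c:8]2[n:2][s:5][cH:6][c:1]2CO)c1`.

The forecaster thought of the dipole's reactivity at once. It reasoned that a small frontier orbital gap should keep the intrinsic barrier down. As drawn, from left to right, this step is a 1,3-dipolar cycloaddition of a nitrile sulfide to an alkyne. Partner A is `Cc1cccc([C:8]#[N+:2][S-:5])c1`, which bears N2, S5 and C8, and partner B is `[CH:6]#[C:1]CO`, which bears C1 and C6.

Reading the drawing: N2 links C8 to S5, C1 and C6 are the two alkyne carbons, C1 carries the hydroxymethyl group and C8 carries the methylphenyl ring. The methyl group stands meta to the point where that ring joins C8, and it takes no part in the bonds that change. Two bonds form, C8-C1 and S5-C6. The product is drawn with a new five-membered ring. C6 keeps its hydrogen in that ring, and the hydroxymethyl group stays on C1.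

The forecaster reasoned that bringing two molecules into one would cost translational and rotational freedom. It expected that loss to add to the free energy barrier. The forecaster reasoned that C8-C1 would form more fully, because two carbon ends should give the better orbital match. It thought that S5-C6 would stay longer because a large sulfur would form long bonds. The forecaster expected both distances to stay well beyond their final bond lengths. It expected the alkyne to have only begun bending and the dipole to remain nearly linear. The forecaster concluded that the transition state would be early.

Now to the calculation. Unless something else is named, an energy here is a free energy (low modes after Grimme, 1 M) at ωB97M-V/def2-TZVP on geometries from B3LYP-D3(BJ)/def2-SVP in the gas phase, and a barrier is counted from the separated molecules. Start with the electronic split between the two partners: the 14.2 kcal/mol of electronic energy to distort partner A, the 8.3 kcal/mol of electronic energy to distort partner B and the electronic interaction energy of -15.4 kcal/mol between them add up to the barrier of 7.1 kcal/mol in electronic energy above the separated molecules at B3LYP-D3(BJ)/def2-SVP in the gas phase. Of the two distortion costs, the electronic distortion energy of partner B at B3LYP-D3(BJ)/def2-SVP in the gas phase, 8.3 kcal/mol, is smaller than that of partner A, 14.2 kcal/mol.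

Turning to free energy, on the geometries optimised at B3LYP-D3(BJ)/def2-SVP, the saddle point's and those of the minima on both sides, the barrier in free energy (low modes after Grimme, 1 M) above the separated molecules in the gas phase comes to 18.5 kcal/mol at B3LYP-D3(BJ)/def2-SVP, 20.9 kcal/mol at B3LYP-D3(BJ)/def2-TZVP, 19.6 kcal/mol at PBE0-D3(BJ)/def2-TZVP, 23.2 kcal/mol at ωB97X-D/6-311+G(d,p) and 22.1 kcal/mol at ωB97M-V/def2-TZVP. The blind forecast of 22.0 kcal/mol for the barrier in free energy (low modes after Grimme, 1 M) above the separated molecules at ωB97M-V/def2-TZVP//B3LYP-D3(BJ)/def2-SVP in the gas phase was 0.1 kcal/mol too low, which counts as a hit. Across the whole step, the calculation has a -69.9 kcal/mol reaction energy in free energy (low modes after Grimme, 1 M) between the separate, relaxed molecules of the two sides at ωB97M-V/def2-TZVP//B3LYP-D3(BJ)/def2-SVP in the gas phase.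

Then the geometry. The optimised saddle point has C8-C1 measuring 2.33 Å at the transition state. The forecast of 2.20 Å for C8-C1 was 0.13 Å too short, which counts as a hit. On the sulfur side, the same structure shows S5-C6 measuring 2.65 Å. The forecast of 2.60 Å for S5-C6 was 0.05 Å too short, which counts as a hit. The path ends with C8-C1 measuring 1.45 Å at the product end of the path and S5-C6 measuring 1.72 Å. The saddle point itself has a single imaginary frequency of 370i cm-1, and of the stretching of the two forming bonds in the imaginary mode, C8-C1 makes up 74%.

Next, how the bonding stands at that point. By bond order is meant the Wiberg bond order in the IAO basis, by charge the IAO charge, at B3LYP-D3(BJ)/def2-SVP. The new contacts show a C8-C1 bond order of 0.22 at the transition state and an S5-C6 bond order of 0.26. The dipole and the alkyne, in the same structure, show a C8-N2 bond order of 2.18 and a C1-C6 bond order of 2.59. At the transition state, S5-C6 and C8-C1 are about equally far along. The two forming bonds have made 20% of their change in bond order on average at the transition state, with a synchronicity of 0.95 at the transition state. Along the path the bonds change in one stage.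

Last, the position of the saddle point on the path. The blind forecast that the transition state would be early holds: this is an early transition state.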